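`C=[C:5]1[C:9](=O)[CH:3]1[OH:7]`

What happens when this small ring ketone opens to an acid, and how high is its barrier?

The bonds change in a ring of four reacting atoms at the saddle point, C3, O7, C9 and C5, and the step as drawn is `C=[C:5]1[C:9](=O)[CH:3]1[OH:7]>>C=[C:5]=[CH:3][C:9](=O)[OH:7]`. The class of this step gathers steps that start from one molecule, drawn from two public data sets and recomputed at one level, in each of which, as here, a carbon-oxygen bond forms, a carbon-carbon bond breaks, a carbon-oxygen bond breaks and a carbon-carbon single bond becomes a double bond. Membership goes by the changing bonds and by which of them share an atom, not by what else the molecule bears; the largest member has 10 non-hydrogen atoms.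

Take the reactant atom by atom. It is a cyclopropanone, with a three-membered ring of C3, C5 and C9. C9 is the carbonyl carbon of that ring and bears no hydrogen. C5 also bears no hydrogen, and it carries a methylene group outside the ring through a double bond. C3 carries one hydrogen and a hydroxyl group, whose oxygen is O7.

Now the changes. The bond C9-O7 forms, joining the hydroxyl oxygen to the carbonyl carbon, and C3-O7 breaks. The ring bond C9-C5 breaks, so the three-membered ring opens. The ring bond C3-C5 rises to a double bond.

The product is an open chain with a carboxylic acid group and an allene. C9 now bears the carbonyl oxygen and O7, and O7 has its hydrogen. C5 stands double-bonded to both C3 and the methylene carbon, and C3 bears one hydrogen and the acid carbon C9.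

B3LYP-D3(BJ)/def2-SVP for energies, geometries and harmonic frequencies alike, an ideal gas at 298.15 K and 1 atm; in this class one molecule passes through the saddle point, and barriers count from the minimum at the reactant end of the path. A Gibbs free energy of activation adds to the electronic barrier the changes in zero-point energy, thermal enthalpy and, times minus the temperature, entropy. In electronic energy the barrier is 54.3 kcal/mol, in free energy 51.7 kcal/mol: this step's correction comes to -2.6 kcal/mol. Taken alone the entropy term amounts to -0.2 kcal/mol; with one molecule, translation is kept and rotation nearly so, and what changes is vibration. Counted over 325 of the class's steps, the correction has a median of -2.8 kcal/mol; the middle four fifths reach from -4.6 kcal/mol to -1.5 kcal/mol; the step told here lies inside that range. To estimate a further step of this class, take 2.8 kcal/mol off its electronic barrier and expect to be within 1.8 kcal/mol, as for at least four in five counted steps. Here: 51.5 kcal/mol with the median correction, 51.7 kcal/mol by the calculation: 0.2 kcal/mol apart, inside the margin.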